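Let us write the step across the top of the board: `CCC/[C:8](C)=[S+:3]/[O-:9].c1ccc([C:1]#[CH:6])nc1>>CCC[C@@:8]1(C)[S:3][O:9][C:1](c2ccccn2)=[CH:6]1`. Two bonds have to be made, C8-C6 and O9-C1. Nothing is cut outright in the drawing. C8-S3 drops to a single bond, and C6-C1, a triple bond on the left, drops to a double bond.

Now the partners. In `CCC/[C:8](C)=[S+:3]/[O-:9]`, C8 carries a propyl chain and a methyl group, S3 bears a formal positive charge and O9 a formal negative one. In `[CH:6]#[C:1]c1ccccn1`, C1 carries the pyridine ring and C6 carries the hydrogen. C8, S3 and O9 are three atoms in a row, C1 and C6 are the two atoms of the alkyne, so the three and the two can close a ring. The right side is `CCC[C@:8]1(C)[CH:6]=[C:1](c2ccccn2)[O:9][S:3]1`, with a five-membered ring of C8, S3, O9, C1 and C6, and with four different groups on C8.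

The step drawn here, read from left to right, is a 1,3-dipolar cycloaddition of a sulfine (a thiocarbonyl oxide) to an alkyne.

The saddle point and the minima on both sides were optimised at B3LYP-D3(BJ)/def2-SVP, and each other level we look at today is a single point on those structures. At the saddle point the reacting atoms form a ring of five atoms. So what do we want to ask? How high is the barrier to making C8-C6 and O9-C1? How much energy separates the two sides? And how far do those two numbers differ from level to level? Each level gets three entries on the board: a barrier, a reaction energy and a shift.

The level is B3LYP-D3(BJ)/def2-SVP in the gas phase and the energies are given in electronic energy, unless something else is named; a barrier is counted from the separated molecules. We start with the level of the structures themselves, where the calculation places the step at a barrier of 13.1 kcal/mol in electronic energy above the separated molecules at B3LYP-D3(BJ)/def2-SVP in the gas phase. For the step as a whole we write down a -64.0 kcal/mol reaction energy in electronic energy between the separate, relaxed molecules of the two sides at B3LYP-D3(BJ)/def2-SVP in the gas phase.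

Next on the board comes the first single point. Its entry for the saddle point is a barrier of 21.8 kcal/mol in electronic energy above the separated molecules at B3LYP/6-31G(d)//B3LYP-D3(BJ)/def2-SVP in the gas phase. The two sides are then separated by a -55.0 kcal/mol reaction energy in electronic energy between the separate, relaxed molecules of the two sides at B3LYP/6-31G(d)//B3LYP-D3(BJ)/def2-SVP in the gas phase. As for the shift, in electronic energy in the gas phase, the change from B3LYP-D3(BJ)/def2-SVP to B3LYP/6-31G(d)//B3LYP-D3(BJ)/def2-SVP raises the barrier, counted from the separated molecules, by 8.7 kcal/mol.

Keeping that functional, we turn to another basis set. Here the board carries a barrier of 22.3 kcal/mol in electronic energy above the separated molecules at B3LYP/def2-SVP//B3LYP-D3(BJ)/def2-SVP in the gas phase. The step as a whole comes to a -56.7 kcal/mol reaction energy in electronic energy between the separate, relaxed molecules of the two sides at B3LYP/def2-SVP//B3LYP-D3(BJ)/def2-SVP in the gas phase. Once again we note the shift: in electronic energy in the gas phase, the change from B3LYP-D3(BJ)/def2-SVP to B3LYP/def2-SVP//B3LYP-D3(BJ)/def2-SVP raises the barrier, counted from the separated molecules, by 9.1 kcal/mol.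

The remaining level brings another functional and another basis set at once. We write down a barrier of 24.2 kcal/mol in electronic energy above the separated molecules at M06-2X/def2-TZVP//B3LYP-D3(BJ)/def2-SVP in the gas phase. Beside it goes a -51.1 kcal/mol reaction energy in electronic energy between the separate, relaxed molecules of the two sides at M06-2X/def2-TZVP//B3LYP-D3(BJ)/def2-SVP in the gas phase. The third shift completes the board: in electronic energy in the gas phase, the change from B3LYP-D3(BJ)/def2-SVP to M06-2X/def2-TZVP//B3LYP-D3(BJ)/def2-SVP raises the barrier, counted from the separated molecules, by 11.1 kcal/mol.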